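The question is how high the barrier of the step `N1(CCC[C@H]1CNC(c1c(OC)c(C)cc([c:8]1[O-:5])Br)=O)CC.c1(F)ccc(cc1)[CH2:2][Br:7]>>c1cc(ccc1F)[CH2:2][O:5][c:8]1c(cc(C)c(OC)c1C(NC[C@H]1N(CC)CCC1)=O)Br.[Br-:7]` stands and how long O5-C2 and C2-Br7 are at the saddle point.

At first sight of the structures the forecaster thought that O5 would attack the back of C2 and expel bromide. It reasoned that this oxide would be a poor nucleophile for an anion. The forecaster argued that the ring and the ortho bromine would draw charge off O5. It expected the ortho carboxamide group to withdraw charge most of all. It also expected the hydrogen on the amide nitrogen to hold on to O5 and to resist the flow of charge toward bromide. These effects should raise the barrier above that of a simple alkoxide. Against that, the forecaster judged that the benzylic position should help through overlap of the ring with the breaking and forming bonds, and that bromide would be a good leaving group. The forecaster concluded with one figure for the barrier and one for each of the two bonds. It reasoned that the step should be only moderately exothermic, with a stabilised oxide exchanged for bromide, so the transition state should lie near the centre of the change. It pictured C2-Br7 as stretched there, and it pictured O5-C2 as clearly above its final length.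

As drawn, the step is an SN2 attack on an alkyl halide by an aryloxide. The neural network potential OrbMol v2 produced the energies and structures. Gas-phase electronic energy is meant, counted from the two partners' complex, unless said otherwise.

For the height of the step, the calculation arrives at a barrier that comes to 17.7 kcal/mol; the blind guess of 14.0 kcal/mol for the barrier lay 3.7 kcal/mol too low. The path was followed from a single starting conformer.

Now the geometry and the bonds. Charges and Wiberg bond orders were taken from GFN2-xTB. The optimised saddle point has O5-C2-Br7 at 164° in the transition structure. Its bonds show a bond order of 0.30 for O5-C2 at the saddle, a bond order of 0.47 for C2-Br7 and a bond order of 1.30 for C8-O5.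

In the product O5-C2 is a new bond and C2-Br7 is lost. That product has O5-C2 at 1.46 Å at the product end. The computed saddle point has O5-C2 measuring 2.05 Å at the saddle. The guess of 2.02 Å for O5-C2 lay 0.03 Å too short.

The reactants, for their part, show C2-Br7 measuring 1.97 Å at the start of the path. At the saddle point the same pair of atoms stands at a C2-Br7 distance of 2.52 Å in the transition structure, and the forecast of 2.33 Å for C2-Br7 lay 0.19 Å too short. The potential was trained to match ωB97M-V with def2-TZVPD.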